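How high is the barrier of this step, and how far does that number differ from level to level?

The bonds to be made and broken stand in the drawing, `CC(=O)OC[S:7]C.C1CC1[C:6](=[O:3])[O:9][OH:4]>>CC(=O)OC[S@:7](C)=[O:4].C1CC1[C:6]([OH:3])=[O:9]`: S7-O4 forms, H4-O3 forms, O4-H4 breaks and O4-O9 breaks. As drawn, from left to right, this step is an oxidation of a sulfide or thiophene at sulfur by a peracid. Let us read the atoms one at a time. S7 starts with two carbon neighbours, a methyl group and a methylene that carries the ester group, and it ends with O4 as a third neighbour. O4 starts between H4 and O9, so it parts from both of those atoms in the same step. H4 ends on O3, the oxygen drawn double to C6 in the reactant. On the acid side C6-O3 drops to a single bond and O9-C6 rises to a double bond, so the two oxygens on C6 trade roles. The three-membered carbon ring of the peracid is drawn alike on both sides.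

Your question needs a place to start. The saddle point and the minima on both sides were optimised at B3LYP-D3(BJ)/def2-SVP, and every other level here is a single point on those same structures. Unless something else is named, an energy here is an electronic energy at B3LYP-D3(BJ)/def2-SVP in the gas phase, and a barrier is counted from the separated molecules. What does the dispersion term do to the barrier? What does another basis set do, and what does another functional do?

On the dispersion term itself, at B3LYP-D3(BJ)/def2-SVP, in electronic energy, the D3(BJ) dispersion term lowers the barrier, counted from the separated molecules, by 6.2 kcal/mol. For the basis set, in electronic energy in the gas phase, the change from B3LYP-D3(BJ)/def2-SVP to B3LYP-D3(BJ)/def2-TZVP//B3LYP-D3(BJ)/def2-SVP raises the barrier, counted from the separated molecules, by 2.9 kcal/mol. For a second functional on the same basis set, in electronic energy in the gas phase, the change from B3LYP-D3(BJ)/def2-SVP to PBE0-D3(BJ)/def2-SVP//B3LYP-D3(BJ)/def2-SVP raises the barrier, counted from the separated molecules, by 4.1 kcal/mol. For the remaining level, with its own functional and its own basis set, in electronic energy in the gas phase, the change from B3LYP-D3(BJ)/def2-SVP to M06-2X/6-311+G(d,p)//B3LYP-D3(BJ)/def2-SVP raises the barrier, counted from the separated molecules, by 13.3 kcal/mol.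

Now the barriers themselves, in that same order of levels, with the geometry's own level at the head. The calculation places the step at a barrier in electronic energy above the separated molecules at B3LYP-D3(BJ)/def2-SVP in the gas phase that comes to 2.2 kcal/mol. The level that leaves the dispersion term out has a barrier in electronic energy above the separated molecules at B3LYP/def2-SVP//B3LYP-D3(BJ)/def2-SVP in the gas phase that comes to 8.4 kcal/mol. With the basis set changed, the step shows a barrier in electronic energy above the separated molecules at B3LYP-D3(BJ)/def2-TZVP//B3LYP-D3(BJ)/def2-SVP in the gas phase that comes to 5.1 kcal/mol. With the second functional it shows a barrier in electronic energy above the separated molecules at PBE0-D3(BJ)/def2-SVP//B3LYP-D3(BJ)/def2-SVP in the gas phase that comes to 6.4 kcal/mol. The remaining level has a barrier in electronic energy above the separated molecules at M06-2X/6-311+G(d,p)//B3LYP-D3(BJ)/def2-SVP in the gas phase that comes to 15.5 kcal/mol.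

And the energy of the whole step, from one side of the arrow to the other? The geometry's own level has a reaction energy in electronic energy between the separate, relaxed molecules of the two sides at B3LYP-D3(BJ)/def2-SVP in the gas phase that comes to -29.0 kcal/mol. The level that leaves the dispersion term out has a reaction energy in electronic energy between the separate, relaxed molecules of the two sides at B3LYP/def2-SVP//B3LYP-D3(BJ)/def2-SVP in the gas phase that comes to -26.9 kcal/mol. With the basis set changed, the step shows a reaction energy in electronic energy between the separate, relaxed molecules of the two sides at B3LYP-D3(BJ)/def2-TZVP//B3LYP-D3(BJ)/def2-SVP in the gas phase that comes to -40.8 kcal/mol. With the second functional it shows a reaction energy in electronic energy between the separate, relaxed molecules of the two sides at PBE0-D3(BJ)/def2-SVP//B3LYP-D3(BJ)/def2-SVP in the gas phase that comes to -29.2 kcal/mol. The remaining level has a reaction energy in electronic energy between the separate, relaxed molecules of the two sides at M06-2X/6-311+G(d,p)//B3LYP-D3(BJ)/def2-SVP in the gas phase that comes to -31.0 kcal/mol. Outside that comparison, ωB97M-V/def2-TZVP, which benchmarks usually find more accurate, gives this step a reaction energy of -40.1 kcal/mol on the same geometries. ωB97M-V/def2-TZVP also gives this step a barrier of 15.1 kcal/mol, though there it is not clearly the better level.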